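`CC(=O)N(C)[C:2]1=[CH:7][CH2:4][O:6][S@:8](=O)[CH2:5]1`

Bonds to track: C5-S8 and C4-O6 are the two that break in `CC(=O)N(C)[C:2]1=[CH:7][CH2:4][O:6][S@:8](=O)[CH2:5]1>>CC(=O)N(C)[C:2]([CH:7]=[CH2:4])=[CH2:5].O=[S:8]=[O:6]`. As drawn, from left to right, this step is a retro-hetero-Diels-Alder loss of sulfur dioxide from a sultine to a diene.

Start with the reactant, a six-membered ring that runs C2, C7, C4, O6, S8, C5 and back to C2. The ring's one carbon-carbon double bond is C2-C7. C7 carries one hydrogen, and C4 and C5 are methylene carbons, with C4 bonded to the ring oxygen O6 and C5 bonded to the sulfur S8. S8 bears a second oxygen outside the ring and is drawn as a stereocentre. C2 carries a nitrogen substituent, and that nitrogen also has a methyl group and an acetyl group.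

No pair of atoms that starts apart ends up bonded here. With C5-S8 and C4-O6 broken, the ring is open at two places and two molecules separate. C5-C2 rises to a double bond, C7-C4 rises to a double bond, and C2-C7 drops to a single bond. O6-S8 rises to a double bond. New in the products: an open-chain diene with methylene ends at C4 and C5 and the nitrogen on C2, plus sulfur dioxide, where S8 now bears O6 and the other oxygen.

B3LYP-D3(BJ)/def2-SVP for energies, geometries and harmonic frequencies alike, an ideal gas at 298.15 K and 1 atm; in this class one molecule passes through the saddle point, and barriers count from the reactant at its lowest located minimum. The path computed for this step runs through the exo saddle point. The Gibbs free energy of activation is the electronic barrier plus the changes in zero-point energy and thermal enthalpy, plus the entropy term, which is minus the temperature times the change in entropy. -2.0 kcal/mol: that is the correction of this step, whose barrier is 19.0 kcal/mol in electronic energy and 17.0 kcal/mol in free energy. One molecule keeps its translation and nearly all its rotation: the entropy term alone comes to -0.5 kcal/mol. 324 steps counted for the class: a median correction of -1.9 kcal/mol, four in five between -2.3 kcal/mol and -1.2 kcal/mol; this step's correction lies inside that range. An estimate for a further step of the class: its electronic barrier with 1.9 kcal/mol taken off, give or take 0.7 kcal/mol; at least four counted steps in five bear that out. What the median correction gives here, 17.1 kcal/mol, misses the computed 17.0 kcal/mol by 0.1 kcal/mol: inside the margin.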